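`COC[C:4](=[C:1]=[O:7])[C:8](C)=[O:10].FC(F)(F)[CH:9]=[O:6]`

I start with what is drawn. C4 carries a methoxymethyl group and stands between the ketene carbon C1 and the carbonyl carbon C8. C1 bears O7. C8 bears a methyl group and O10. The aldehyde carbon C9 bears a trifluoromethyl group and O6. Here is the reaction: `COC[C:4](=[C:1]=[O:7])[C:8](C)=[O:10].FC(F)(F)[CH:9]=[O:6]>>COC[C:4]1=[C:8](C)[O:10][C@H:9](C(F)(F)F)[O:6][C:1]1=[O:7]`.

As drawn, from left to right, this step is a [4+2] cycloaddition of an alpha-oxoketene with a carbonyl compound to a 1,3-dioxin-4-one.

Now the bonds. O10-C9 forms. C1-O6 forms. The ring of the product has six atoms. C9-O6 drops to a single bond. O10-C8 drops to a single bond too. C4-C1 drops to a single bond, and C8-C4 rises to a double bond.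

What would one make of this from the structures alone? One would expect the ketene carbon C1 to be very electrophilic. The forecaster reasoned that the trifluoromethyl group should make C9 more electrophilic. It thought that lone-pair participation would spare the step the orbital twisting of an ordinary cycloaddition. The forecaster concluded that the barrier should be low. The forecaster reasoned that two pi bonds would be traded for two sigma bonds. It expected the ester carbonyl and vinyl ether of the product to be stable. The forecaster concluded that the step should be strongly exothermic.

I need a convention before any energy. Barriers are counted from the separated molecules; unless something else is named they are given in electronic energy, in the gas phase, at ωB97M-V/def2-TZVP//B3LYP-D3(BJ)/def2-SVP.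

The calculation gives a 1.6 kcal/mol barrier in electronic energy above the separated molecules at ωB97M-V/def2-TZVP//B3LYP-D3(BJ)/def2-SVP in the gas phase. The blind forecast of 9.0 kcal/mol for the barrier in electronic energy above the separated molecules at ωB97M-V/def2-TZVP//B3LYP-D3(BJ)/def2-SVP in the gas phase was 7.4 kcal/mol too high. I also take the complex as a zero, and there I have a 7.7 kcal/mol barrier in electronic energy above the complex of the two partners at ωB97M-V/def2-TZVP//B3LYP-D3(BJ)/def2-SVP in the gas phase.

Zero-point energy comes next, and I write down a 3.5 kcal/mol barrier in electronic energy with zero-point energy above the separated molecules at ωB97M-V/def2-TZVP//B3LYP-D3(BJ)/def2-SVP in the gas phase. Going from electronic energy to electronic energy with zero-point energy at B3LYP-D3(BJ)/def2-SVP in the gas phase raises the barrier, counted from the separated molecules, by 1.9 kcal/mol. Enthalpy is the next kind, with a 2.6 kcal/mol barrier in enthalpy above the separated molecules at ωB97M-V/def2-TZVP//B3LYP-D3(BJ)/def2-SVP in the gas phase. Going from electronic energy to enthalpy at B3LYP-D3(BJ)/def2-SVP in the gas phase moves the barrier, counted from the separated molecules, by 1.0 kcal/mol, which counts as about the same.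

Now free energy, where I find an 18.2 kcal/mol barrier in free energy (harmonic, 1 atm) above the separated molecules at ωB97M-V/def2-TZVP//B3LYP-D3(BJ)/def2-SVP in the gas phase. Going from electronic energy to free energy (harmonic, 1 atm) at B3LYP-D3(BJ)/def2-SVP in the gas phase raises the barrier, counted from the separated molecules, by 16.6 kcal/mol. The treatment of the low modes brings an 18.4 kcal/mol barrier in free energy (low modes after Grimme, 1 atm) above the separated molecules at ωB97M-V/def2-TZVP//B3LYP-D3(BJ)/def2-SVP in the gas phase.

The standard state of a free energy for dissolved molecules is the reference concentration at which every species is taken. On that footing I have a 16.3 kcal/mol barrier in free energy (harmonic, 1 M) above the separated molecules at ωB97M-V/def2-TZVP//B3LYP-D3(BJ)/def2-SVP in the gas phase. The last variant is a 16.5 kcal/mol barrier in free energy (low modes after Grimme, 1 M) above the separated molecules at ωB97M-V/def2-TZVP//B3LYP-D3(BJ)/def2-SVP in the gas phase.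

Where does the step lead? The path ends at a -27.8 kcal/mol reaction energy in electronic energy between the minima at the two ends of the path at ωB97M-V/def2-TZVP//B3LYP-D3(BJ)/def2-SVP in the gas phase. The geometry method gives a -27.8 kcal/mol reaction energy in electronic energy between the minima at the two ends of the path at B3LYP-D3(BJ)/def2-SVP in the gas phase. The free molecules give a -33.8 kcal/mol reaction energy in electronic energy between the separate, relaxed molecules of the two sides at ωB97M-V/def2-TZVP//B3LYP-D3(BJ)/def2-SVP in the gas phase. The blind forecast of -35.0 kcal/mol for the reaction energy in electronic energy between the separate, relaxed molecules of the two sides at ωB97M-V/def2-TZVP//B3LYP-D3(BJ)/def2-SVP in the gas phase was 1.2 kcal/mol too low, which counts as a hit.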